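How high is the barrier of this step, and how far does the number differ from one level of theory to another?

Let us start with the bonds, reading them off `C[BH-:3](C)[N+:8](C1OCCO1)=[C:5](C)C>>C[B:3](C)[N:8](C1OCCO1)[CH:5](C)C`: H3-C5 forms and B3-H3 breaks. Now look at the atoms around them. On the left, B3 carries two methyl groups and H3, and it bears a formal negative charge. N8 bears a formal positive charge and is drawn with a double bond to C5, which carries two methyl groups of its own. N8 also holds a ring carbon, the one that stands between two oxygens. That ring has five members, three carbons and two oxygens, and it is drawn alike on both sides of the arrow. On the right, the former H3 sits on C5, C5-N8 drops to a single bond, and neither B3 nor N8 bears a formal charge.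

The step drawn here, read from left to right, is a hydride shift from boron to carbon in the Lewis adduct of a borane and an imine. The step starts from the Lewis adduct of the borane and the imine, and the B-N bond stays; the saddle point and the path are computed here for that adduct alone, in the gas phase.

The saddle point and the minima on both sides were optimised at B3LYP-D3(BJ)/def2-SVP, and every other level is a single point on those geometries. That leaves three open questions. What barrier does each level give? What energy lies between the two ends of the arrow? And how far does each barrier stand from the one at the geometry's own level?

Unless something else is named, an energy here is an electronic energy at B3LYP-D3(BJ)/def2-SVP in the gas phase and a barrier is counted from the reactant at its lowest located minimum. For the geometry's own level, the calculation arrives at a barrier that comes to 18.9 kcal/mol above the reactant at its lowest located minimum, in electronic energy at B3LYP-D3(BJ)/def2-SVP in the gas phase.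

Let us take the other levels one functional after another, and within a functional one basis set after another. The opening pair shares a functional, and its first member yields a barrier that comes to 19.8 kcal/mol above the reactant at its lowest located minimum, in electronic energy at M06-2X/6-31G(d)//B3LYP-D3(BJ)/def2-SVP in the gas phase. Its second member yields a barrier that comes to 19.2 kcal/mol above the reactant at its lowest located minimum, in electronic energy at M06-2X/def2-TZVP//B3LYP-D3(BJ)/def2-SVP in the gas phase. Next comes a level that stands alone in this series, with a barrier that comes to 17.5 kcal/mol above the reactant at its lowest located minimum, in electronic energy at PBE0-D3(BJ)/def2-SVP//B3LYP-D3(BJ)/def2-SVP in the gas phase. The closing pair again shares a functional, and it opens with a barrier that comes to 18.8 kcal/mol above the reactant at its lowest located minimum, in electronic energy at ωB97X-D/def2-SVP//B3LYP-D3(BJ)/def2-SVP in the gas phase. Its partner brings a barrier that comes to 19.0 kcal/mol above the reactant at its lowest located minimum, in electronic energy at ωB97X-D/def2-TZVP//B3LYP-D3(BJ)/def2-SVP in the gas phase.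

Now for the two ends of the arrow, in the same sequence. The geometry's own level places a reaction energy of -35.5 kcal/mol between the reactant and the product, each at its lowest located minimum, in electronic energy at B3LYP-D3(BJ)/def2-SVP in the gas phase between them. The opening pair has a reaction energy of -35.7 kcal/mol between the reactant and the product, each at its lowest located minimum, in electronic energy at M06-2X/6-31G(d)//B3LYP-D3(BJ)/def2-SVP in the gas phase. Its partner has a reaction energy of -35.9 kcal/mol between the reactant and the product, each at its lowest located minimum, in electronic energy at M06-2X/def2-TZVP//B3LYP-D3(BJ)/def2-SVP in the gas phase. The lone level has a reaction energy of -36.5 kcal/mol between the reactant and the product, each at its lowest located minimum, in electronic energy at PBE0-D3(BJ)/def2-SVP//B3LYP-D3(BJ)/def2-SVP in the gas phase. The closing pair starts from a reaction energy of -38.0 kcal/mol between the reactant and the product, each at its lowest located minimum, in electronic energy at ωB97X-D/def2-SVP//B3LYP-D3(BJ)/def2-SVP in the gas phase. Its partner ends the series with a reaction energy of -36.6 kcal/mol between the reactant and the product, each at its lowest located minimum, in electronic energy at ωB97X-D/def2-TZVP//B3LYP-D3(BJ)/def2-SVP in the gas phase.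

That leaves the third question, each barrier set against the geometry's own level, once more in the same sequence. For the opening pair, going from B3LYP-D3(BJ)/def2-SVP to M06-2X/6-31G(d)//B3LYP-D3(BJ)/def2-SVP, in electronic energy in the gas phase, moves the barrier, counted from the reactant at its lowest located minimum, by 0.9 kcal/mol: the two values count as about the same. For its partner, going from B3LYP-D3(BJ)/def2-SVP to M06-2X/def2-TZVP//B3LYP-D3(BJ)/def2-SVP, in electronic energy in the gas phase, moves the barrier, counted from the reactant at its lowest located minimum, by 0.3 kcal/mol: the two values count as about the same. As for the lone level, going from B3LYP-D3(BJ)/def2-SVP to PBE0-D3(BJ)/def2-SVP//B3LYP-D3(BJ)/def2-SVP, in electronic energy in the gas phase, lowers the barrier, counted from the reactant at its lowest located minimum, by 1.4 kcal/mol. In the closing pair, going from B3LYP-D3(BJ)/def2-SVP to ωB97X-D/def2-SVP//B3LYP-D3(BJ)/def2-SVP, in electronic energy in the gas phase, moves the barrier, counted from the reactant at its lowest located minimum, by 0.1 kcal/mol: the two values count as about the same. And for its partner, going from B3LYP-D3(BJ)/def2-SVP to ωB97X-D/def2-TZVP//B3LYP-D3(BJ)/def2-SVP, in electronic energy in the gas phase, moves the barrier, counted from the reactant at its lowest located minimum, by 0.1 kcal/mol: the two values count as about the same.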